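Let us write down the bonds to make and to break in `C[C:9](=[CH2:2])/[C:8](c1ccccc1)=[CH:5]\[CH3:7]>>C/[C:9]([CH3:2])=[C:8](\c1ccccc1)[CH:5]=[CH2:7]`: H7-C2 forms and H7-C7 breaks. As drawn, from left to right, this step is a [1,5]-sigmatropic hydrogen shift.

We read along the chain of five carbons: C2, C9, C8, C5, C7. In the reactant, C2 is a methylene end, double-bonded to C9. C9 also carries a methyl group, C8 carries the phenyl ring and is double-bonded to C5, and C7 is a methyl carbon holding H7. As drawn, C7-C5 rises to a double bond and C8-C9 rises to a double bond, while C5-C8 drops to a single bond and C9-C2 drops to a single bond. In the product, C2 has become a methyl carbon and C7 a methylene end.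

So we have two questions for the board. How high is the saddle point of this step above the reactant, and how far does that number differ from level to level? The saddle point and the minima on both sides are optimised at B3LYP-D3(BJ)/def2-SVP, and every other level we use is a single point on those structures.

Energies are given in electronic energy at B3LYP-D3(BJ)/def2-SVP in the gas phase and a barrier is counted from the reactant at its lowest located minimum, unless something else is named. On its own geometries, the step has a barrier of 35.3 kcal/mol at B3LYP-D3(BJ)/def2-SVP in the gas phase, in electronic energy, above the reactant at its lowest located minimum. Between its two ends we find a -0.3 kcal/mol reaction energy at B3LYP-D3(BJ)/def2-SVP in the gas phase, in electronic energy, between the reactant and the product, each at its lowest located minimum.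

Now we take those structures to the next level. The step comes out with a barrier of 37.5 kcal/mol at B3LYP/6-31G(d)//B3LYP-D3(BJ)/def2-SVP in the gas phase, in electronic energy, above the reactant at its lowest located minimum. Its two ends are separated by a 0.5 kcal/mol reaction energy at B3LYP/6-31G(d)//B3LYP-D3(BJ)/def2-SVP in the gas phase, in electronic energy, between the reactant and the product, each at its lowest located minimum. We can write the shift beside it: in electronic energy in the gas phase, the change from B3LYP-D3(BJ)/def2-SVP to B3LYP/6-31G(d)//B3LYP-D3(BJ)/def2-SVP raises the barrier, counted from the reactant at its lowest located minimum, by 2.2 kcal/mol.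

Our last level comes next, again as a single point. The calculation has a barrier of 38.8 kcal/mol at ωB97X-D/6-311+G(d,p)//B3LYP-D3(BJ)/def2-SVP in the gas phase, in electronic energy, above the reactant at its lowest located minimum. For the two ends we write down a 0.0 kcal/mol reaction energy at ωB97X-D/6-311+G(d,p)//B3LYP-D3(BJ)/def2-SVP in the gas phase, in electronic energy, between the reactant and the product, each at its lowest located minimum. The shift goes on the board as well: in electronic energy in the gas phase, the change from B3LYP-D3(BJ)/def2-SVP to ωB97X-D/6-311+G(d,p)//B3LYP-D3(BJ)/def2-SVP raises the barrier, counted from the reactant at its lowest located minimum, by 3.5 kcal/mol.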